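In `c1ccc([N+:5](=[CH2:9])[CH-:3]/[CH:1]=[CH:7]\[CH3:6])cc1>>c1ccc([N:5]([CH3:9])/[CH:3]=[CH:1]\[CH:7]=[CH2:6])cc1` the bonds to be made and broken are H6-C9, which forms, and H6-C6, which breaks. H6 starts on C6, the methyl carbon at the end of the chain that runs from N5 through C3, C1 and C7, and it ends on C9, the methylene carbon on N5.

The drawn structures also differ along that chain and at N5. C6-C7 rises to a double bond, and so does C1-C3. C7-C1 drops to a single bond, and so does N5-C9. The formal charges on N5 and C3 are gone from the product as drawn, and the phenyl group stays on N5 on both sides.

The step drawn here, read from left to right, is a [1,6] shift of hydrogen from a methyl group, cis to the dipole on the far carbon of the vinyl group, to the methylene end of a vinyl azomethine ylide, giving an N-methyl-1-aminodiene.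

On which structures do all the energies below stand? The saddle point and the minima on both sides were optimised at B3LYP-D3(BJ)/def2-SVP in the gas phase. Every other level in this text is a single point on those geometries. Here the level is B3LYP-D3(BJ)/def2-SVP in the gas phase, energies are told in electronic energy and a barrier is measured from the reactant at its lowest located minimum, save where something else is named.

What does the level that keeps the basis set and changes the functional do to the barrier? As computed, in electronic energy in the gas phase, the change from B3LYP-D3(BJ)/def2-SVP to B3LYP/def2-SVP//B3LYP-D3(BJ)/def2-SVP raises the barrier, counted from the reactant at its lowest located minimum, by 2.1 kcal/mol.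

The remaining single point keeps the functional and changes the basis set. What does that level do to the barrier? For this change the calculation finds that in electronic energy in the gas phase, the change from B3LYP-D3(BJ)/def2-SVP to B3LYP-D3(BJ)/def2-TZVP//B3LYP-D3(BJ)/def2-SVP raises the barrier, counted from the reactant at its lowest located minimum, by 2.2 kcal/mol.

With both shifts told, how high is the barrier itself at each level? In the calculation, the barrier in electronic energy above the reactant at its lowest located minimum in the gas phase, always with the saddle point and the minima on both sides as optimised at B3LYP-D3(BJ)/def2-SVP, comes to 5.2 kcal/mol at B3LYP-D3(BJ)/def2-SVP, 7.3 kcal/mol at B3LYP/def2-SVP and 7.4 kcal/mol at B3LYP-D3(BJ)/def2-TZVP.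

What separates the two ends of the step, the reactant on the left and the product on the right? The calculation gives a reaction energy that comes to -25.1 kcal/mol between the reactant and the product, each at its lowest located minimum, in electronic energy at B3LYP-D3(BJ)/def2-SVP in the gas phase. Next stands a reaction energy that comes to -24.5 kcal/mol between the reactant and the product, each at its lowest located minimum, in electronic energy at B3LYP/def2-SVP//B3LYP-D3(BJ)/def2-SVP in the gas phase. The remaining level has a reaction energy that comes to -24.6 kcal/mol between the reactant and the product, each at its lowest located minimum, in electronic energy at B3LYP-D3(BJ)/def2-TZVP//B3LYP-D3(BJ)/def2-SVP in the gas phase.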